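`N[CH:8]=[O:3].C=[CH:4][NH:6]N`

How do the atoms of this step change partners, and how high is its barrier?

Start with the ring in which the bonds change: at the saddle point the reacting atoms C4, O3, C8 and N6 form a ring of four atoms, in the reaction `N[CH:8]=[O:3].C=[CH:4][NH:6]N>>C=[CH:4][O:3][C@H:8](N)[NH:6]N`. The bonds that change in this step: a carbon-nitrogen bond forms, a carbon-oxygen bond forms, a carbon-nitrogen bond breaks and a carbon-oxygen double bond becomes a single bond; the members of its class, steps that start from two molecules, drawn from a public data set and recomputed here, share this pattern. The class takes in which changing bonds share an atom and leaves out all else in a structure; in size the members go up to 10 non-hydrogen atoms.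

One molecule is `N[CH:8]=[O:3]`: its carbon C8 bears a hydrogen and an amino group, and it is joined to O3 by a double bond. The other molecule is `C=[CH:4][NH:6]N`: its carbon C4 bears a hydrogen and a methylene end, joined to it by a carbon-carbon double bond, and it is also bonded to N6. N6 bears a hydrogen and a terminal amino group. N6 is the atom that changes carbon: N6-C4 breaks and N6-C8 forms. O3 takes up C4 as a second neighbour: C4-O3 forms, and C8-O3 drops to a single bond. In the product `C=[CH:4][O:3][C@H:8](N)[NH:6]N`, O3 bridges C4 and C8, C8 now bears four different groups and is drawn as a stereocentre, and C4 bears O3 where it bore N6.

The two barriers are taken from the separated molecules; one level serves throughout, B3LYP-D3(BJ)/def2-SVP, for geometries and harmonic frequencies too; free energies are for ideal gases at 1 atm each, 298.15 K; in this class two molecules meet at the saddle point. Zero-point energy, thermal enthalpy and entropy all change on the way up; the first two changes, and minus the temperature times the third, make the electronic barrier a free energy of activation. +14.7 kcal/mol: that is the correction of this step, whose barrier is 57.1 kcal/mol in electronic energy and 71.8 kcal/mol in free energy. Taken alone the entropy term amounts to +14.2 kcal/mol; joining two freely moving molecules into one unit at the saddle point trades translation and rotation for vibration. In the 120 steps counted for this class the median correction is +14.0 kcal/mol, four in five from +11.8 kcal/mol to +15.4 kcal/mol; this step's correction lies inside that range. On a further step of the class add 14.0 kcal/mol to the electronic barrier and keep a margin of 2.2 kcal/mol: that held in at least four of five counted steps. 57.1 kcal/mol plus 14.0 kcal/mol makes 71.1 kcal/mol; computed: 71.8 kcal/mol; the gap, 0.7 kcal/mol, lies inside the margin.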